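The reaction as drawn: `C1C(=O)N(C(N1)=S)/N=C1/C([C@@H]([N:5]([C@H](C1)c1ccc(Cl)cc1)CCC[CH2:7][Br:9])c1ccc(cc1)Cl)(C)C>>c1(Cl)ccc([C@@H]2[N+:5]3([C@H](C(C)(C)/C(C2)=N/N2C(NCC2=O)=S)c2ccc(cc2)Cl)CCC[CH2:7]3)cc1.[Br-:9]`.

N5 carries three carbons. The two in the ring each bear a chlorophenyl group, and one of these two is joined to a ring carbon with two methyl groups. The third carbon on N5 opens a chain of four carbons. C7 is the chain's terminal carbon, a methylene end bearing Br9.

Which bonds have to change? N5-C7 forms and C7-Br9 breaks. The two changing bonds share C7.

The step is a ring closure in which an amine displaces bromide from its own chain.

What is different in the product? It has a new five-membered ring. N5 carries a formal positive charge there, and Br9 is a separate bromide anion.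

How far apart are the reacting atoms at the transition state, and how stretched is the bond to bromine? For comparison, the optimised structures have C7-Br9 at 1.95 Å at the reactant end of the path and N5-C7 measuring 1.54 Å at the path's end. The saddle point shows N5-C7 of length 2.00 Å and C7-Br9 at 2.56 Å in the transition state.

How much of each bond is present in that structure? For this question, Wiberg bond orders stem from GFN2-xTB. The transition state has a bond order of 0.36 for N5-C7 in the transition state and a bond order of 0.50 for C7-Br9.

How large is the barrier? For the energies in this text, numbers mean gas-phase free energy (1 atm, 298 K, Grimme's treatment of low modes), measured from the starting minimum, unless said otherwise.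

OrbMol v2 (a neural network potential) yielded both energies and geometries.

The step needs a 35.5 kcal/mol barrier. A single starting conformer lies behind the barrier.

And where does the step finish? The calculation assigns it a 14.9 kcal/mol reaction energy, between the two end minima, where the products remain together as an ion pair. The potential approximates ωB97M-V/def2-TZVPD. The uphill reaction energy belongs to the gas phase. A polar solvent stabilises the ammonium and bromide ions, and there such a ring closure runs downhill.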